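`C/[N+:4]([CH2-:3])=[CH:9]/C#N.C1CC1[CH:5]=[CH2:7]>>C[N:4]1[CH2:3][CH2:7][C@@H:5](C2CC2)[C@@H:9]1C#N`

`C/[N+:4]([CH2-:3])=[CH:9]/C#N.N#CC[CH:5]=[CH2:7]>>C[N:4]1[CH2:3][CH2:7][C@@H:5](CC#N)[C@@H:9]1C#N`

Taken from left to right as drawn, each of the two reactions is a 1,3-dipolar cycloaddition of an azomethine ylide to an alkene.

The ylide is the same in the cyclopropyl member and the cyanomethyl member: nitrogen N4 carries a methyl group and stands between C3, a methylene end with a formal negative charge, and C9, which bears a cyano group. On the left-hand side of each reaction, this ylide stands beside a separate terminal alkene, whose double bond joins C5 to the methylene end C7. The right-hand side of each reaction is one molecule with a saturated ring of five atoms: N4, C3, C7, C5 and C9. Two new bonds are there that the left-hand side lacks: C9-C5 forms and C3-C7 forms. C5-C7 drops to a single bond. The double bond between nitrogen and carbon in the ylide is gone, and so are the formal charges. One group is changed, and it sits on C5: a cyclopropyl ring in the cyclopropyl member, a cyanomethyl group in the cyanomethyl member. On the left-hand side, C5 bearing this group is an alkene carbon. On the right-hand side, it is a ring carbon bonded to C9 and C7, so the group stands directly on an atom whose bonds change.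

The reaction energies compared are electronic ones, for the gas phase; both reaction energies are defined alike: the difference between the separate, relaxed molecules of the two sides, with the left-hand side subtracted; the four numbers rest on the structures optimised at B3LYP-D3(BJ)/def2-SVP; which member has the lower, that is the more negative, reaction energy is said only for differences above 1.0 kcal/mol.

The reaction energies at M06-2X/def2-TZVP are -59.6 kcal/mol (the cyclopropyl member) and -60.8 kcal/mol (the cyanomethyl member), so that the cyanomethyl member lies 1.2 kcal/mol lower.

The cyclopropyl member's reaction energy at ωB97M-V/def2-TZVP amounts to -64.1 kcal/mol, the cyanomethyl member's to -64.9 kcal/mol, 0.8 kcal/mol from each other: no lower member is named.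

The difference, the cyanomethyl member's reaction energy less the cyclopropyl member's, is what a formal exchange would cost or give: the cyanomethyl member's reaction forwards together with the cyclopropyl member's backwards.

Putting ωB97M-V/def2-TZVP in place of M06-2X/def2-TZVP shifts the cyclopropyl member's reaction energy by -4.5 kcal/mol and the cyanomethyl member's by -4.1 kcal/mol: the difference goes from -1.2 kcal/mol to -0.8 kcal/mol, a change of 0.4 kcal/mol.

From 487 reactions of this class 603 pairs were formed and counted: by size, reaction energies shift by 4.4 kcal/mol in the median and differences change by 0.3 kcal/mol; eight in ten differences change by no more than 0.7 kcal/mol; of 473 pairs with a lower member at M06-2X/def2-TZVP, that member is still the lower at ωB97M-V/def2-TZVP in 445, the other one in none, and the call is too close in 28; this pair was itself counted for the class.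

If a pair is a new one of this class, take the difference at ωB97M-V/def2-TZVP to be its value at M06-2X/def2-TZVP: within 0.7 kcal/mol of that value eight times out of ten; the lower member stays the lower in 445 of 473 pairs that can be ranked; for a single reaction energy the median shift is 4.4 kcal/mol: at least twice a difference's 0.3 kcal/mol; what is measured is the change of level, not the error of either level.

Carried over unchanged, this pair's difference would be off by 0.4 kcal/mol, within the 0.7 kcal/mol allowed; the cyanomethyl member lies lower at M06-2X/def2-TZVP, while at ωB97M-V/def2-TZVP no lower member can be named.

How often such an estimate holds was counted on some computed cases of the class; for further cases it may hold less often.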